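In `c1coc([N+:4]([BH3-:9])=[CH2:3])c1>>c1coc([N:4]([BH2:9])[CH3:3])c1`, H9-C3 has to form and B9-H9 has to break. I read the drawing atom by atom. N4 carries B9, C3 and a furan ring. B9 starts with three hydrogens and ends with two. C3 starts with two hydrogens and ends with three. C3-N4 drops to a single bond. On the left, N4 bears a plus charge and B9 a minus charge. On the right, both are neutral. The step drawn here, read from left to right, is a hydride shift from boron to carbon in the Lewis adduct of a borane and an imine. The step starts from the Lewis adduct of the borane and the imine, and the B-N bond stays; the saddle point and the path are computed here for that adduct alone, in the gas phase.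

So there is one saddle point between these two ends. How high is it? And when I say "the barrier", which number do I mean? Which kind of energy, which method, which medium? I need a starting convention, and I fix it now: what follows is electronic energy at ωB97M-V/def2-TZVP on geometries from B3LYP-D3(BJ)/def2-SVP in the gas phase, with each barrier counted from the reactant at its lowest located minimum, wherever nothing else is named. H9 crosses from B9 to C3 over a 26.5 kcal/mol barrier at ωB97M-V/def2-TZVP//B3LYP-D3(BJ)/def2-SVP in the gas phase, in electronic energy, above the reactant at its lowest located minimum.

Now I keep the saddle point and change the kind of energy. Zero-point energy comes next, and I write down a 24.8 kcal/mol barrier at ωB97M-V/def2-TZVP//B3LYP-D3(BJ)/def2-SVP in the gas phase, in electronic energy with zero-point energy, above the reactant at its lowest located minimum. Enthalpy is my next stop. The enthalpy of activation is the enthalpy of the saddle point minus that of the reactant, with zero-point and thermal motion counted in. For this step I get a 24.9 kcal/mol barrier at ωB97M-V/def2-TZVP//B3LYP-D3(BJ)/def2-SVP in the gas phase, in enthalpy, above the reactant at its lowest located minimum. Free energy comes after that, and I note a 24.5 kcal/mol barrier at ωB97M-V/def2-TZVP//B3LYP-D3(BJ)/def2-SVP in the gas phase, in free energy (harmonic, 1 atm), above the reactant at its lowest located minimum. The low modes get their own treatment, and I reach a 24.7 kcal/mol barrier at ωB97M-V/def2-TZVP//B3LYP-D3(BJ)/def2-SVP in the gas phase, in free energy (low modes after Grimme, 1 atm), above the reactant at its lowest located minimum. The standard state is my last switch here. The harmonic treatment gives me a 24.5 kcal/mol barrier at ωB97M-V/def2-TZVP//B3LYP-D3(BJ)/def2-SVP in the gas phase, in free energy (harmonic, 1 M), above the reactant at its lowest located minimum. The low-mode treatment leaves me with a 24.7 kcal/mol barrier at ωB97M-V/def2-TZVP//B3LYP-D3(BJ)/def2-SVP in the gas phase, in free energy (low modes after Grimme, 1 M), above the reactant at its lowest located minimum.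

What happens when I keep the geometries and swap the method? On the geometries optimised at B3LYP-D3(BJ)/def2-SVP, the saddle point's and those of the minima on both sides, the barrier in electronic energy above the reactant at its lowest located minimum in the gas phase comes to 28.4 kcal/mol at B3LYP-D3(BJ)/def2-SVP, 27.9 kcal/mol at B3LYP-D3(BJ)/6-31G(d), 27.1 kcal/mol at PBE0-D3(BJ)/def2-SVP, 26.4 kcal/mol at PBE0-D3(BJ)/def2-TZVP and 26.5 kcal/mol at ωB97M-V/def2-TZVP. I take the shifts one at a time. To begin, set against B3LYP-D3(BJ)/def2-SVP, B3LYP-D3(BJ)/6-31G(d)//B3LYP-D3(BJ)/def2-SVP moves the barrier, counted from the reactant at its lowest located minimum, by 0.5 kcal/mol: the two values count as about the same; both barriers are in electronic energy in the gas phase. Next, set against B3LYP-D3(BJ)/def2-SVP, PBE0-D3(BJ)/def2-SVP//B3LYP-D3(BJ)/def2-SVP lowers the barrier, counted from the reactant at its lowest located minimum, by 1.3 kcal/mol; both barriers are in electronic energy in the gas phase. Then, set against B3LYP-D3(BJ)/def2-SVP, PBE0-D3(BJ)/def2-TZVP//B3LYP-D3(BJ)/def2-SVP lowers the barrier, counted from the reactant at its lowest located minimum, by 2.0 kcal/mol; both barriers are in electronic energy in the gas phase.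

And the medium? I take two solvents, with two continuum models each. For the opening solvent, going from the gas phase to a conductor-like polarizable continuum model of toluene at B3LYP-D3(BJ)/def2-SVP, in electronic energy, raises the barrier, counted from the reactant at its lowest located minimum, by 1.6 kcal/mol. With its second model, going from the gas phase to the SMD (solvation model based on density) continuum model of toluene at B3LYP-D3(BJ)/def2-SVP, in electronic energy, raises the barrier, counted from the reactant at its lowest located minimum, by 1.9 kcal/mol. I turn to the other solvent, where going from the gas phase to a conductor-like polarizable continuum model of acetonitrile at B3LYP-D3(BJ)/def2-SVP, in electronic energy, raises the barrier, counted from the reactant at its lowest located minimum, by 2.9 kcal/mol. With its second model, going from the gas phase to the SMD (solvation model based on density) continuum model of acetonitrile at B3LYP-D3(BJ)/def2-SVP, in electronic energy, raises the barrier, counted from the reactant at its lowest located minimum, by 3.4 kcal/mol.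

Where does the step lead? The step has a reaction energy of -30.6 kcal/mol at B3LYP-D3(BJ)/def2-SVP in the gas phase, in electronic energy, between the minima at the two ends of the path. The path shows a reaction energy of -32.1 kcal/mol at ωB97M-V/def2-TZVP//B3LYP-D3(BJ)/def2-SVP in the gas phase, in electronic energy, between the minima at the two ends of the path.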